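`C=N[C:8](C)([N:5](C=[NH2+])[NH-:4])[CH3:1]`

Three changes of connectivity define this step: N4-H1 forms, C1-H1 breaks and C8-N5 breaks. In the reactant `C=N[C:8](C)([N:5](C=[NH2+])[NH-:4])[CH3:1]` the quaternary carbon C8 carries a methyl group, the methylene-imine nitrogen, the methyl carbon C1 with its hydrogen H1, and the nitrogen N5. N5 in turn holds the formally anionic N4 and a carbon that ends in a formally cationic amino group, so the molecule is neutral overall while carrying two opposite formal charges. H1 is bonded to C1, C1 to C8, C8 to N5 and N5 to N4; the hydrogen and the nitrogen that takes it up thus belong to one chain of five atoms. When H1 passes to N4 and N5 leaves C8, the molecule divides into two neutral fragments. C8-C1 rises to a double bond in the azadiene `C=NC(=C)C`. The other fragment is `N/C=[N:5]/[NH2:4]`, in which N4 bears two hydrogens, the bond from N5 to its remaining carbon has risen to a double bond, the bond from that carbon to the amino group has dropped to a single bond and both formal charges have disappeared.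

The saddle point of this elimination and the minima on both sides of it were optimised at B3LYP-D3(BJ)/def2-SVP in the gas phase. Two further levels were then applied as single points on those same structures. How high is the barrier, and how does the number depend on the level at which the energy is evaluated? What does leaving out the dispersion term do to it, and what does the change to the other level with its own basis set do? For the energies a convention is needed: what follows is electronic energy at B3LYP-D3(BJ)/def2-SVP in the gas phase wherever nothing else is named, with each barrier counted from the minimum at the reactant end of the path.

The shifts come before the absolute values. With the dispersion term left out, going from B3LYP-D3(BJ)/def2-SVP to B3LYP/def2-SVP//B3LYP-D3(BJ)/def2-SVP, in electronic energy in the gas phase, moves the barrier, counted from the minimum at the reactant end of the path, by 0.3 kcal/mol, which counts as about the same. For the remaining level, going from B3LYP-D3(BJ)/def2-SVP to M06-2X/def2-TZVP//B3LYP-D3(BJ)/def2-SVP, in electronic energy in the gas phase, raises the barrier, counted from the minimum at the reactant end of the path, by 9.0 kcal/mol.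

The barriers themselves come next, in the same order of levels. On the geometry's own level the elimination has a barrier of 18.3 kcal/mol in electronic energy above the minimum at the reactant end of the path at B3LYP-D3(BJ)/def2-SVP in the gas phase. The single points on the same structures yield a barrier of 18.0 kcal/mol in electronic energy above the minimum at the reactant end of the path at B3LYP/def2-SVP//B3LYP-D3(BJ)/def2-SVP in the gas phase. The calculation assigns to this saddle point a barrier of 27.3 kcal/mol in electronic energy above the minimum at the reactant end of the path at M06-2X/def2-TZVP//B3LYP-D3(BJ)/def2-SVP in the gas phase.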